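`C1CC[S:6]C1.Fc1ccc([CH2:7][Cl:5])cc1`

On C7 sit two hydrogens, the chlorine Cl5 and a benzene ring that carries a fluorine para to C7. S6 is bonded to two methylene carbons and to nothing else. The partner that holds it is a saturated ring of five atoms, four carbons and one sulfur. The step as drawn is `C1CC[S:6]C1.Fc1ccc([CH2:7][Cl:5])cc1>>Fc1ccc([CH2:7][S+:6]2CCCC2)cc1.[Cl-:5]`. The step drawn here, read from left to right, is a bimolecular alkylation of a sulfide by an alkyl halide to a sulfonium salt. The new bond S6-C7 forms and C7-Cl5 breaks. On the right S6 carries a formal positive charge, and Cl5 stands alone as chloride. Two neutral molecules on the left thus become two ions on the right.

What could be foreseen from these structures alone? The forecaster reasoned that the aryl ring should help the barrier by stabilising a partial positive charge on C7. It thought the para fluorine would change this only slightly. The forecaster judged the cyclic sulfide a soft nucleophile with easy approach to the primary carbon. It judged chloride a moderate leaving group. The forecaster concluded that the barrier would be typical of a neutral sulfide attacking a benzylic chloride in a polar solvent. For the reaction energy, the forecaster reasoned that the new sulfur-carbon bond would be weaker than the carbon-chlorine bond broken. It reasoned that solvation of the cation and the small chloride should repay the cost of separating charges only in part. The forecaster concluded that the products would lie above the reactants in electronic energy.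

A comparison with the calculation needs a stated convention. What follows is electronic energy at ωB97M-V/def2-TZVP on geometries from B3LYP-D3(BJ)/ma-def2-SVP (with p functions on hydrogen) in a conductor-like polarizable continuum model of acetonitrile wherever nothing else is named, with each barrier counted from the separated molecules; the geometries were optimised in that medium too. The saddle point of this step has a barrier in electronic energy above the separated molecules at ωB97M-V/def2-TZVP//B3LYP-D3(BJ)/ma-def2-SVP (with p functions on hydrogen) in a conductor-like polarizable continuum model of acetonitrile that comes to 15.1 kcal/mol. The blind forecast of 23.0 kcal/mol for the barrier in electronic energy above the separated molecules at ωB97M-V/def2-TZVP//B3LYP-D3(BJ)/ma-def2-SVP (with p functions on hydrogen) in a conductor-like polarizable continuum model of acetonitrile lies 7.9 kcal/mol over the calculated value.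

That figure is one of several that describe the same saddle point. Zero-point energy is the vibrational energy that a molecule keeps even at absolute zero. With that term included, the step has a barrier in electronic energy with zero-point energy above the separated molecules at ωB97M-V/def2-TZVP//B3LYP-D3(BJ)/ma-def2-SVP (with p functions on hydrogen) in a conductor-like polarizable continuum model of acetonitrile that comes to 15.2 kcal/mol. Going from electronic energy to electronic energy with zero-point energy at B3LYP-D3(BJ)/ma-def2-SVP (with p functions on hydrogen) in a conductor-like polarizable continuum model of acetonitrile moves the barrier, counted from the separated molecules, by 0.1 kcal/mol, which counts as about the same. Enthalpy comes next, with a barrier in enthalpy above the separated molecules at ωB97M-V/def2-TZVP//B3LYP-D3(BJ)/ma-def2-SVP (with p functions on hydrogen) in a conductor-like polarizable continuum model of acetonitrile that comes to 15.4 kcal/mol. Going from electronic energy to enthalpy at B3LYP-D3(BJ)/ma-def2-SVP (with p functions on hydrogen) in a conductor-like polarizable continuum model of acetonitrile moves the barrier, counted from the separated molecules, by 0.4 kcal/mol, which counts as about the same.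

The harmonic treatment of free energy brings a barrier in free energy (harmonic, 1 atm) above the separated molecules at ωB97M-V/def2-TZVP//B3LYP-D3(BJ)/ma-def2-SVP (with p functions on hydrogen) in a conductor-like polarizable continuum model of acetonitrile that comes to 26.8 kcal/mol. Going from electronic energy to free energy (harmonic, 1 atm) at B3LYP-D3(BJ)/ma-def2-SVP (with p functions on hydrogen) in a conductor-like polarizable continuum model of acetonitrile raises the barrier, counted from the separated molecules, by 11.8 kcal/mol. The low modes after Grimme lead to a barrier in free energy (low modes after Grimme, 1 atm) above the separated molecules at ωB97M-V/def2-TZVP//B3LYP-D3(BJ)/ma-def2-SVP (with p functions on hydrogen) in a conductor-like polarizable continuum model of acetonitrile that comes to 27.7 kcal/mol. Going from electronic energy to free energy (low modes after Grimme, 1 atm) at B3LYP-D3(BJ)/ma-def2-SVP (with p functions on hydrogen) in a conductor-like polarizable continuum model of acetonitrile raises the barrier, counted from the separated molecules, by 12.7 kcal/mol.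

The standard state is the last choice on this path. The harmonic treatment there yields a barrier in free energy (harmonic, 1 M) above the separated molecules at ωB97M-V/def2-TZVP//B3LYP-D3(BJ)/ma-def2-SVP (with p functions on hydrogen) in a conductor-like polarizable continuum model of acetonitrile that comes to 25.0 kcal/mol. Going from electronic energy to free energy (harmonic, 1 M) at B3LYP-D3(BJ)/ma-def2-SVP (with p functions on hydrogen) in a conductor-like polarizable continuum model of acetonitrile raises the barrier, counted from the separated molecules, by 9.9 kcal/mol. With the low modes after Grimme, the step has a barrier in free energy (low modes after Grimme, 1 M) above the separated molecules at ωB97M-V/def2-TZVP//B3LYP-D3(BJ)/ma-def2-SVP (with p functions on hydrogen) in a conductor-like polarizable continuum model of acetonitrile that comes to 25.9 kcal/mol. Going from electronic energy to free energy (low modes after Grimme, 1 M) at B3LYP-D3(BJ)/ma-def2-SVP (with p functions on hydrogen) in a conductor-like polarizable continuum model of acetonitrile raises the barrier, counted from the separated molecules, by 10.8 kcal/mol.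

Where does the step lead? The path ends with a reaction energy of -8.7 kcal/mol in electronic energy between the minima at the two ends of the path at B3LYP-D3(BJ)/ma-def2-SVP (with p functions on hydrogen) in a conductor-like polarizable continuum model of acetonitrile. The calculation also gives a reaction energy of -4.5 kcal/mol in electronic energy between the minima at the two ends of the path at ωB97M-V/def2-TZVP//B3LYP-D3(BJ)/ma-def2-SVP (with p functions on hydrogen) in a conductor-like polarizable continuum model of acetonitrile. The two sides show a reaction energy of -1.9 kcal/mol in electronic energy between the separate, relaxed molecules of the two sides at ωB97M-V/def2-TZVP//B3LYP-D3(BJ)/ma-def2-SVP (with p functions on hydrogen) in a conductor-like polarizable continuum model of acetonitrile. The blind forecast of 5.0 kcal/mol for the reaction energy in electronic energy between the separate, relaxed molecules of the two sides at ωB97M-V/def2-TZVP//B3LYP-D3(BJ)/ma-def2-SVP (with p functions on hydrogen) in a conductor-like polarizable continuum model of acetonitrile lies 6.9 kcal/mol over the calculated value.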